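`COC[NH2+:5][BH3-:3].C/[CH:1]=[N:7]/C`

On the nitrogen N5 of the amine borane sit a methoxymethyl group and two hydrogens, one of them H5; the neighbouring boron B3 carries three hydrogens, one of them H3. In the imine, C1 bears a methyl group and one hydrogen, and N7 bears a methyl group. The step as drawn is `COC[NH2+:5][BH3-:3].C/[CH:1]=[N:7]/C>>COC[NH:5][BH2:3].C[CH2:1][NH:7]C`. The step drawn here, read from left to right, is a transfer of two hydrogens from an amine borane to an imine. The amine borane is drawn with a positive formal charge on N5 and a negative one on B3. H3 passes from B3 to C1, and H5 passes from N5 to N7. H3-C1 and H5-N7 are new on the product side; B3-H3 and H5-N5 are gone. C1-N7 drops to a single bond. The product side holds two neutral molecules. In one, N5 bears the methoxymethyl group and one hydrogen and is joined to B3, which carries two hydrogens. The other is an amine: N7 bears the former H5, a methyl group and an ethyl group, whose carbon C1 holds the former H3 and one further hydrogen. Both levels are run on one set of geometries, from B3LYP-D3(BJ)/def2-SVP; the energies are electronic, in the gas phase; reaction energies are differences between the separate, relaxed molecules of the two sides. From M06-2X/def2-TZVP to ωB97M-V/def2-TZVP this step's reaction energy goes from -27.3 kcal/mol to -26.0 kcal/mol: the reaction energy shifts by +1.3 kcal/mol. In this class, with 127 steps counted, the shift has a median of +1.2 kcal/mol, eight of ten from +0.8 kcal/mol to +1.6 kcal/mol; this step, one of those counted, lies inside that span. For a further step in this class, add 1.2 kcal/mol to the value at M06-2X/def2-TZVP, and the result estimates its reaction energy at ωB97M-V/def2-TZVP, give or take 0.4 kcal/mol (how far the span above reaches from its median); such a margin covers the move from one level to the other and says nothing of the error left at the second. Worked on this step, -27.3 kcal/mol plus 1.2 kcal/mol makes -26.1 kcal/mol; the calculation at ωB97M-V/def2-TZVP has -26.0 kcal/mol; the difference, 0.1 kcal/mol, is inside the margin.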